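What has to happen to the bonds in `C[C:6]1=[C:9](C)[C@H:3](Cl)[C:5]1=O>>C[C:6](/[C:9](C)=[CH:3]\Cl)=[C:5]=O`, and how high is the barrier?

Start with the bonds. Exactly one bond breaks, C5-C3, and no two atoms that stand apart in the reactant end up newly joined. Three other bonds change their drawn order: C5-C6 rises to a double bond, C9-C3 rises to a double bond, and C6-C9 drops to a single bond.

Now look at the reactant. It is a four-membered ring ketone. Walk round it: C5 carries the carbonyl oxygen, C6 and C9 each carry a methyl group and share the ring's double bond, and C3 carries chlorine and hydrogen and links back to C5. C3 is the one stereocentre. The bond that breaks joins the carbonyl carbon to the chlorine-bearing carbon, the two ring atoms outside the double bond.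

Check the bookkeeping atom by atom. C5 trades its bond to C3 for a second bond to C6. C3 trades its bond to C5 for a second bond to C9. C6 and C9 give up the double bond between them, and each takes up a double bond to its outer neighbour. Every carbon keeps its count of bonds, and the drawing closes like a loop of arrows around the ring.

What comes out is an open chain. C5 stands between C6 and the oxygen with a double bond on each side, and that end of the chain is a ketene. C3 is now a vinyl carbon with chlorine and hydrogen, its stereocentre gone, and as drawn the chlorine stands cis to C6 across C9-C3.

How high is the pass between these two structures?

No structure was relaxed in a solvent: each number there rests on single points at the gas-phase geometries and is set against the gas phase; energies are electronic, at B3LYP-D3(BJ)/def2-SVP, the barrier counted from the minimum at the reactant end of the path; 0.5 kcal/mol or less counts as about the same. The calculation gives this ring opening a barrier of 35.5 kcal/mol in the gas phase. The conductor-like model raises the barrier by 1.6 kcal/mol in acetonitrile and raises it by 0.9 kcal/mol in toluene. SMD raises the barrier by 2.1 kcal/mol in acetonitrile and raises it by 1.5 kcal/mol in toluene. The two continuum models part most for toluene: SMD gives a barrier 0.6 kcal/mol higher than the conductor-like model. By charge is meant the IAO charge. The labelled atoms are C3, C5, C6 and C9, the carbons of the ring as drawn, where C5-C3 breaks, C5-C6 rises to a double bond, C9-C3 rises to a double bond and C6-C9 drops to a single bond. The labelled atoms bear 0.24 e more charge, whatever its sign, at the transition state than at the reactant end of the path. In every 100 steps computed alike whose labelled atoms bear over 0.10 e more charge, signs aside, at the transition state, acetonitrile in the conductor-like model lowers the barrier in 64, raises it in 16 and leaves it about the same in 20: this step belongs to the 16 with the higher barrier; in SMD acetonitrile raises this step's barrier.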